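What can be read off the drawings before any number is asked for? The diene `N#C[C:9]1=[CH:1]C[CH:3]=[CH:5]1` is a ring of five carbons with a cyano group on C9, the atom next to C1. Its partner is an aldehyde, `CC=O` in the methyl member and `O=CC(F)(F)F` in the trifluoromethyl member. The labelled reaction of the methyl member is `N#C[C:9]1=[CH:1]C[CH:3]=[CH:5]1.C[CH:6]=[O:7]>>C[C@@H:6]1[C@@H:3]2C[C@@H:1]([C:9](C#N)=[CH:5]2)[O:7]1`. Two bonds form, C3-C6 and C1-O7, and the reacting atoms make a ring of six atoms at the exo transition state. The group that varies stands on C6, an atom that receives a new bond and is joined to O7.

What would one expect from that alone? The forecaster reasoned that the trifluoromethyl group would make C6 a stronger electrophile and would bring down the empty level of the carbonyl group. It thought that the cyano group on the diene would offset a part of this advantage, but that the activation of the carbonyl group should dominate. The forecaster expected the trifluoromethyl member to have the lower barrier.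

An energy needs its convention: unless something else is named, an energy here is an electronic energy at ωB97M-V/def2-TZVP on geometries from B3LYP-D3(BJ)/def2-SVP in the gas phase, and a barrier is counted from the separated molecules. On the order of the two members, the blind forecast that the trifluoromethyl member would have the lower barrier holds: the barrier in electronic energy above the separated molecules at ωB97M-V/def2-TZVP//B3LYP-D3(BJ)/def2-SVP in the gas phase for the methyl member, 23.1 kcal/mol, is higher than that for the trifluoromethyl member, 14.9 kcal/mol. The size of the gap is a separate matter: the blind forecast of 4.0 kcal/mol for the gap by which the trifluoromethyl member would lie below the other, both barriers taken in electronic energy above the separated molecules at ωB97M-V/def2-TZVP//B3LYP-D3(BJ)/def2-SVP in the gas phase, came out 4.2 kcal/mol too small. Stated directly, the barrier in electronic energy above the separated molecules at ωB97M-V/def2-TZVP//B3LYP-D3(BJ)/def2-SVP in the gas phase of the trifluoromethyl member lies 8.2 kcal/mol below that of the methyl member.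

Where does each step end? In the calculation the reaction energy in electronic energy between the separate, relaxed molecules of the two sides at ωB97M-V/def2-TZVP//B3LYP-D3(BJ)/def2-SVP in the gas phase for the trifluoromethyl member, -19.6 kcal/mol, is lower than that for the methyl member, -11.2 kcal/mol.

What has to be known next is the look of each transition state. The varied group stands on C6. The bond to ask about at once is C3-C6, and the optimised structures answer that C3-C6 at the transition state of the methyl member, 2.06 Å, is longer than that bond at the transition state of the trifluoromethyl member, 2.01 Å.

How far have the bonds changed? A convention is needed here as well: bond orders are Wiberg bond orders in the IAO basis, at B3LYP-D3(BJ)/def2-SVP. By that count the mean share of their change in bond order that the two forming bonds have made at the transition state of the methyl member, 46%, and that at the transition state of the trifluoromethyl member, 43%, are about the same, and the transition state is central in both members. How evenly do the bonds change? The computed answer is that the synchronicity at the transition state of the methyl member, 0.94, is larger than that at the transition state of the trifluoromethyl member, 0.84.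

That leaves the bond at the oxygen end, C1-O7, where C1-O7 at the transition state of the trifluoromethyl member, 2.07 Å, is longer than that bond at the transition state of the methyl member, 1.95 Å. Which C1-O7 distance goes with which barrier in this pair?

In this pair the lower barrier in electronic energy above the separated molecules at ωB97M-V/def2-TZVP//B3LYP-D3(BJ)/def2-SVP in the gas phase goes with the longer C1-O7 distance at the transition state.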